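`CC/[CH:1]=[N+:6](/C)[O-:2].C[C:7](C)=[CH2:3]`

Five atoms make up the ring in which the bonds change: C1, N6 and O2 on one partner, C3 and C7 on the other, in this reaction: `CC/[CH:1]=[N+:6](/C)[O-:2].C[C:7](C)=[CH2:3]>>CC[C@H:1]1[N:6](C)[O:2][C:7](C)(C)[CH2:3]1`. The step drawn here, read from left to right, is a 1,3-dipolar cycloaddition of a nitrone to an alkene. C1 carries the ethyl group, N6 a methyl group and C7 two methyl groups. C1-C3 forms between that first carbon and the methylene end of the alkene, and O2-C7 forms between the oxygen and the carbon with the two methyl groups. C1-N6 drops to a single bond, and so does C3-C7. The plus on N6 and the minus on O2 are gone in the product, a ring of five atoms with nitrogen and oxygen side by side.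

How high is the climb to the saddle point on the way there? Does one number answer that, and from which starting point is it counted?

Take the plain case to begin with: here the level is ωB97M-V/def2-TZVP//B3LYP-D3(BJ)/def2-SVP in the gas phase, energies are told in electronic energy and a barrier is measured from the separated molecules, save where something else is named. The calculation has a barrier of 15.2 kcal/mol above the separated molecules, in electronic energy at ωB97M-V/def2-TZVP//B3LYP-D3(BJ)/def2-SVP in the gas phase.

And when the vibrations of the molecules enter the count? Next comes a barrier of 16.6 kcal/mol above the separated molecules, in electronic energy with zero-point energy at ωB97M-V/def2-TZVP//B3LYP-D3(BJ)/def2-SVP in the gas phase.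

The enthalpy of activation is the heat taken up at constant pressure in going from the starting molecules to the saddle point. For this step that quantity is a barrier of 15.9 kcal/mol above the separated molecules, in enthalpy at ωB97M-V/def2-TZVP//B3LYP-D3(BJ)/def2-SVP in the gas phase. Going from electronic energy to enthalpy at B3LYP-D3(BJ)/def2-SVP in the gas phase moves the barrier, counted from the separated molecules, by 0.7 kcal/mol: the two values count as about the same.

What does the free energy say? Here the answer is a barrier of 29.3 kcal/mol above the separated molecules, in free energy (harmonic, 1 atm) at ωB97M-V/def2-TZVP//B3LYP-D3(BJ)/def2-SVP in the gas phase. Going from electronic energy to free energy (harmonic, 1 atm) at B3LYP-D3(BJ)/def2-SVP in the gas phase raises the barrier, counted from the separated molecules, by 14.1 kcal/mol.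

How do the low modes enter? Their treatment gives a barrier of 29.6 kcal/mol above the separated molecules, in free energy (low modes after Grimme, 1 atm) at ωB97M-V/def2-TZVP//B3LYP-D3(BJ)/def2-SVP in the gas phase.

And the standard state? The harmonic count gives a barrier of 27.4 kcal/mol above the separated molecules, in free energy (harmonic, 1 M) at ωB97M-V/def2-TZVP//B3LYP-D3(BJ)/def2-SVP in the gas phase. With the low modes treated as before, the figure is a barrier of 27.7 kcal/mol above the separated molecules, in free energy (low modes after Grimme, 1 M) at ωB97M-V/def2-TZVP//B3LYP-D3(BJ)/def2-SVP in the gas phase.

The second starting point is the complex that the two partners form, the minimum at the reactant end of the path. The same saddle point then stands at a barrier of 20.7 kcal/mol above the complex of the two partners, in electronic energy at ωB97M-V/def2-TZVP//B3LYP-D3(BJ)/def2-SVP in the gas phase. The free energy from that minimum comes to a barrier of 24.2 kcal/mol above the complex of the two partners, in free energy (harmonic, 1 atm) at ωB97M-V/def2-TZVP//B3LYP-D3(BJ)/def2-SVP in the gas phase.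

How far apart do the two starting points lie? Counted from the complex of the two partners the barrier in electronic energy at B3LYP-D3(BJ)/def2-SVP in the gas phase is 7.9 kcal/mol higher than counted from the separated molecules. Keep basis-set superposition in mind: with a double-zeta basis, partners that sit close use each other's basis functions, so the complex and the saddle point both come out a few kcal/mol too low relative to the separated molecules.

Where does the step lead?

The path ends with a -27.4 kcal/mol reaction energy between the minima at the two ends of the path, in electronic energy at ωB97M-V/def2-TZVP//B3LYP-D3(BJ)/def2-SVP in the gas phase.

The geometry level has a -21.2 kcal/mol reaction energy between the minima at the two ends of the path, in electronic energy at B3LYP-D3(BJ)/def2-SVP in the gas phase.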